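`C/[C:1](N)=[N:5]\[CH:9](N)[NH:6]C`

Student: How much does the barrier of this amino-group shift depend on the level at which it is evaluated?

Tutor: Let us begin with the ring in which the bonds change. At the saddle point the reacting atoms C1, N5, C9 and N6 form a ring of four atoms. To see where that ring comes from, read the reactant `C/[C:1](N)=[N:5]\[CH:9](N)[NH:6]C`. C1 carries a methyl group and an amino group and is doubly bonded to N5. N5 is singly bonded to C9, and C9 carries an amino group and the methylamino nitrogen N6. In the product `C[C:1](N)(/[N:5]=[CH:9]/N)[NH:6]C` the methylamino group stands on C1. So N6-C1 forms and C9-N6 breaks. Along the way C1-N5 drops to a single bond, and C9-N5 rises to a double bond. The whole step reads `C/[C:1](N)=[N:5]\[CH:9](N)[NH:6]C>>C[C:1](N)(/[N:5]=[CH:9]/N)[NH:6]C`.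

The saddle point and the minima on both sides of it were optimised at B3LYP-D3(BJ)/def2-SVP, and every other level is a single point on those structures. Before any energy, a word on the convention: unless something else is named, an energy here is an electronic energy at B3LYP-D3(BJ)/def2-SVP in the gas phase, and a barrier is counted from the minimum at the reactant end of the path.

How high is the climb through this ring, and what lies at the other end? For the climb the calculation finds a barrier in electronic energy above the minimum at the reactant end of the path at B3LYP-D3(BJ)/def2-SVP in the gas phase that comes to 48.6 kcal/mol. The two minima are separated by a reaction energy in electronic energy between the minima at the two ends of the path at B3LYP-D3(BJ)/def2-SVP in the gas phase that comes to 1.9 kcal/mol.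

What does the dispersion term contribute? Taking it away leaves a barrier in electronic energy above the minimum at the reactant end of the path at B3LYP/def2-SVP//B3LYP-D3(BJ)/def2-SVP in the gas phase that comes to 49.8 kcal/mol. Put as a shift, at B3LYP-D3(BJ)/def2-SVP, in electronic energy, the D3(BJ) dispersion term lowers the barrier, counted from the minimum at the reactant end of the path, by 1.2 kcal/mol. The corresponding end-to-end value is a reaction energy in electronic energy between the minima at the two ends of the path at B3LYP/def2-SVP//B3LYP-D3(BJ)/def2-SVP in the gas phase that comes to 2.4 kcal/mol.

Now to the two levels with the other basis set. What do they give on the same structures? The first of them yields a barrier in electronic energy above the minimum at the reactant end of the path at M06-2X/def2-TZVP//B3LYP-D3(BJ)/def2-SVP in the gas phase that comes to 48.6 kcal/mol. Against the level of the geometries, going from B3LYP-D3(BJ)/def2-SVP to M06-2X/def2-TZVP//B3LYP-D3(BJ)/def2-SVP, in electronic energy in the gas phase, moves the barrier, counted from the minimum at the reactant end of the path, by 0.0 kcal/mol, which counts as about the same. For the minima it gives a reaction energy in electronic energy between the minima at the two ends of the path at M06-2X/def2-TZVP//B3LYP-D3(BJ)/def2-SVP in the gas phase that comes to 1.5 kcal/mol.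

The remaining level has a reaction energy in electronic energy between the minima at the two ends of the path at ωB97M-V/def2-TZVP//B3LYP-D3(BJ)/def2-SVP in the gas phase that comes to 1.5 kcal/mol. For the climb itself it returns a barrier in electronic energy above the minimum at the reactant end of the path at ωB97M-V/def2-TZVP//B3LYP-D3(BJ)/def2-SVP in the gas phase that comes to 47.6 kcal/mol.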